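Start with the drawing, `[BH3-:9][NH3+:7].C[C:4](C)=[N:1]c1ccoc1>>[BH2:9][NH2:7].C[CH:4](C)[NH:1]c1ccoc1`: C4 carries two methyl groups and a double bond to N1, and N1 carries a five-membered ring with one oxygen, attached at a ring carbon one atom removed from that oxygen. In the other molecule B9 and N7 are bonded to each other; B9 has three hydrogens and a formal minus charge, N7 three hydrogens and a formal plus charge.

The step drawn here, read from left to right, is a transfer of two hydrogens from an amine borane to an imine.

Note for later: the imine has no hydrogen on C4 or N1 to begin with. The two that matter are H7, on N7, and H9, on B9. H7 passes to N1: H7-N7 breaks, H7-N1 forms. H9 passes to C4: B9-H9 breaks, H9-C4 forms. C4-N1 drops to a single bond. On the product side, B9 and N7 keep two hydrogens each and carry no formal charges. C4 now bears the former H9, and N1 bears the former H7.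

Barriers are told in electronic energy, at B3LYP-D3(BJ)/def2-SVP; every structure stays as optimised in the gas phase; a solvent model changes the energy alone; every barrier is taken from the separated molecules. This step's barrier is 5.4 kcal/mol in the gas phase and 15.5 kcal/mol in a conductor-like polarizable continuum model of acetonitrile: the change of medium shifts the barrier by +10.1 kcal/mol. With 117 steps of this class counted, the barrier shifts by a median of +9.4 kcal/mol, in eight of ten steps by +6.9 kcal/mol to +11.1 kcal/mol; this step is one of the counted; it lies within that span. With a further step of the class in view, the class's rule gives that step's barrier in the conductor-like model of acetonitrile as the one in the gas phase plus 9.4 kcal/mol, plus or minus 2.5 kcal/mol, the span's greatest distance from the median; the margin tells how well the one medium's barrier can stand in for the other's, nothing on the continuum model's accuracy. With this step's own numbers the rule reads 5.4 kcal/mol plus 9.4 kcal/mol, or 14.8 kcal/mol; in the conductor-like model of acetonitrile the calculation finds 15.5 kcal/mol, a distance of 0.7 kcal/mol, inside the margin; the barrier in the gas phase, left as it is, lies 10.1 kcal/mol from the value computed in the conductor-like model of acetonitrile. This step's gas-phase barrier is better taken from ωB97M-V/def2-TZVP, which on the same geometries gives 13.2 kcal/mol.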